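The forecaster saw the drawn structures, the bonds that change, the level, the medium and the question asked, and no number of the calculation reached it. The reaction stood before it as `C/[N+:7]([CH2-:5])=[CH:6]\c1ccc(F)cc1.CS[C:2]#[CH:1]>>CS[C:2]1=[CH:1][CH2:5][N:7](C)[C@@H:6]1c1ccc(F)cc1`. The step drawn here, read from left to right, is a 1,3-dipolar cycloaddition of an azomethine ylide to an alkyne. Partner A is `[CH2-:5]/[N+:7](C)=[CH:6]/c1ccc(F)cc1`, which bears C5, C6 and N7, and partner B is `[CH:1]#[C:2]SC`, which bears C1 and C2. In partner A, N7 carries a methyl group and joins C5, a methylene end, to C6, which bears the fluorophenyl ring. As drawn, N7 holds the positive charge and C5 the negative one. In partner B, C2 bears the methylthio group and C1 bears a hydrogen. Two bonds form, C6-C2 and C5-C1, and they close a five-membered ring. In that ring C6-N7 drops to a single bond, and C1 and C2 stay joined by a double bond.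

The forecaster reasoned that partner A should be the electron-rich partner. It reasoned that the charge on C5 stayed localised on a bare methylene. The forecaster thought that the fluorophenyl ring would spread the charge on C6 over the arene. The forecaster judged C5 the more nucleophilic end. The forecaster argued that the methylthio group polarised the triple bond and, mistakenly, that it left C1 better able to accept C5; as a π donor, that group makes C1 the nucleophilic end of the alkyne. The forecaster reasoned that the fluorophenyl ring and the methylthio group would meet at the C6-C2 end of the new ring. The forecaster concluded that C5-C1 should be the shorter of the two forming bonds at the saddle point. The forecaster reasoned that neither partner carried a strong acceptor. It expected a wider orbital gap than an activated alkyne would offer, and it expected the barrier to reflect that gap. The forecaster concluded that a barrier of that height should go with a central transition state.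

The calculation begins with the frontier orbitals of the separate partners. Partner A has the HOMO of partner A at -4.3 eV at B3LYP-D3(BJ)/def2-SVP and the LUMO of partner A at -1.1 eV at B3LYP-D3(BJ)/def2-SVP. Partner B has the HOMO of partner B at -6.2 eV at B3LYP-D3(BJ)/def2-SVP and the LUMO of partner B at -0.1 eV at B3LYP-D3(BJ)/def2-SVP. The gap from the HOMO of partner A to the LUMO of partner B at B3LYP-D3(BJ)/def2-SVP, 4.2 eV, is smaller than the gap from the HOMO of partner B to the LUMO of partner A at B3LYP-D3(BJ)/def2-SVP, 5.0 eV. The path has a single stage.

Its one saddle point can now be compared with the product. The optimised structure has C6-C2 at 2.69 Å at the transition state, set beside C6-C2 at 1.52 Å at the product end of the path. The blind forecast of 2.50 Å for C6-C2 at the transition state was 0.19 Å too short. The other forming bond has C5-C1 at 2.47 Å, set beside C5-C1 at 1.50 Å at the product end of the path. The blind forecast of 2.22 Å for C5-C1 at the transition state was 0.25 Å too short. C5-C1 at the transition state, 2.47 Å, is shorter than C6-C2, 2.69 Å.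

Lengths give one view of the saddle point, and electron counts between atoms give another. Here by bond order is meant the Wiberg bond order in the IAO basis, by charge the IAO charge, at B3LYP-D3(BJ)/def2-SVP. The two new bonds show a bond order of 0.12 for C6-C2 at the transition state and a bond order of 0.20 for C5-C1. Inside the partners stand a bond order of 1.31 for C6-N7, a bond order of 1.35 for C5-N7 and a bond order of 2.58 for C2-C1. Along the path C5-C1 changes before C6-C2. C6-C2 has made 10% of its change in bond order at the transition state, and C5-C1 has made 15% of its change in bond order. On average the two forming bonds stand at 13% of their change in bond order. As to where the saddle point lies on the path, the blind forecast that the transition state would be central does not hold: the saddle point is early.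

Charges can be read at the four carbons that take part in the new bonds. The methylene end shows a charge of -0.33 e on C5 at the reactant end of the path and then a charge of -0.29 e on C5 at the transition state. The carbon with the fluorophenyl ring shows a charge of -0.18 e on C6 at the reactant end of the path and then a charge of -0.15 e on C6 at the transition state. The carbon with the methylthio group shows a charge of -0.21 e on C2 at the reactant end of the path and then a charge of -0.25 e on C2 at the transition state. The carbon with the hydrogen shows a charge of -0.25 e on C1 at the reactant end of the path and then a charge of -0.27 e on C1 at the transition state.

The energies remain. For these, what follows is electronic energy at ωB97M-V/def2-TZVP on geometries from B3LYP-D3(BJ)/def2-SVP in the gas phase, with each barrier counted from the complex of the two partners, wherever nothing else is named. Bringing each partner to its shape at the saddle point has a price, and the calculation records an electronic distortion energy of partner A of 3.0 kcal/mol at B3LYP-D3(BJ)/def2-SVP in the gas phase and an electronic distortion energy of partner B of 3.8 kcal/mol at B3LYP-D3(BJ)/def2-SVP in the gas phase. Between the distorted partners there is an electronic interaction energy of -13.1 kcal/mol between the two distorted partners at the transition state at B3LYP-D3(BJ)/def2-SVP in the gas phase. The whole step, from one end of the path to the other, shows a reaction energy that comes to -84.4 kcal/mol between the minima at the two ends of the path, in electronic energy at ωB97M-V/def2-TZVP//B3LYP-D3(BJ)/def2-SVP in the gas phase. The remaining question is the height of the saddle point, and with the saddle point and the minima on both sides kept as optimised at B3LYP-D3(BJ)/def2-SVP, the barrier in electronic energy above the complex of the two partners in the gas phase comes to 1.1 kcal/mol at B3LYP-D3(BJ)/def2-SVP, 1.7 kcal/mol at B3LYP/6-31G(d), 1.8 kcal/mol at B3LYP-D3(BJ)/def2-TZVP, 0.5 kcal/mol at PBE0-D3(BJ)/def2-TZVP and 1.5 kcal/mol at ωB97M-V/def2-TZVP. The blind forecast of 17.0 kcal/mol for the barrier in electronic energy above the complex of the two partners at ωB97M-V/def2-TZVP//B3LYP-D3(BJ)/def2-SVP in the gas phase was 15.5 kcal/mol too high.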